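`C[NH:4][CH:7](C)[CH:9](C)[CH:8]=[O:6]`

Take a look at the structure with me. N4 carries a methyl group and the hydrogen H4, C7 and C9 each carry a methyl group, and C8 is the aldehyde carbon, double-bonded to O6. Here is the step as drawn: `C[NH:4][CH:7](C)[CH:9](C)[CH:8]=[O:6]>>C/[CH:9]=[CH:8]\[OH:6].C/[N:4]=[CH:7]/C`. What has to happen? O6-H4 forms, N4-H4 and C7-C9 break, C7-N4 rises to a double bond, C8-C9 rises to a double bond, and C8-O6 drops to a single bond. At the transition state the reacting atoms form a ring of six atoms: H4, N4, C7, C9, C8 and O6.

What might you say from these structures alone? The forecaster reasoned that these atoms would close one cyclic arrangement, so everything should pass through a single transition state and the path should run in one stage. The forecaster argued that turning a carbon-carbon single bond into two pi bonds would cost energy, and that the hydrogen would have to travel between two heteroatoms through a cyclic geometry. It expected the lone pairs on the heteroatoms to assist, which should take away some of that cost. The forecaster expected the carbon-carbon cleavage to run ahead, since stretching C7-C9 should build negative charge on the oxygen end and positive charge at nitrogen, and that charge should make the hydrogen move; O6-H4 would then form later. The forecaster judged that the transition state would sit near the middle, since the reaction would be moderately uphill and the cyclic geometry would be reached at intermediate bond extensions.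

Now the conventions. Energies are given in electronic energy at B3LYP-D3(BJ)/def2-SVP in the gas phase, unless something else is named, and a barrier is counted from the minimum at the reactant end of the path. By bond order is meant the Wiberg bond order in the IAO basis, by charge the IAO charge.

Watch C7-C9, N4-H4 and O6-H4 on the way up: at 25% of the stretch of the path in which the bonds change the electronic energy at B3LYP-D3(BJ)/def2-SVP in the gas phase is 18.6 kcal/mol above the minimum at the reactant end of the path, with O6-H4 at 2.02 Å (bond order 0.03), N4-H4 at 1.02 Å (0.86), C7-C9 at 2.06 Å (0.60).

Where does the transition state lie? The transition state comes at 73% of the stretch of the path in which the bonds change. The climb to this saddle point comes out as a 30.1 kcal/mol barrier in electronic energy above the minimum at the reactant end of the path at B3LYP-D3(BJ)/def2-SVP in the gas phase. Beside it stands a 36.9 kcal/mol barrier in electronic energy above the minimum at the reactant end of the path at ωB97M-V/def2-TZVP//B3LYP-D3(BJ)/def2-SVP in the gas phase. On the height, the blind forecast of 33.0 kcal/mol for the barrier in electronic energy above the minimum at the reactant end of the path at B3LYP-D3(BJ)/def2-SVP in the gas phase came out 2.9 kcal/mol too high. The blind forecast that the transition state would be central holds: judged by how far the bond changes have come, the transition state is central.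

Do the bonds change together or one after the other? C7-C9 is half changed at 40% of the stretch of the path in which the bonds change, O6-H4 is half changed at 77% of that stretch, and N4-H4 is half changed at 77% of that stretch. Along the path C7-C9 changes before N4-H4. Concerning the sequence, the blind forecast that C7-C9 would change before O6-H4 along the path holds: along the path O6-H4 lags behind C7-C9. The forecast that the path would run in one stage holds: the path runs in one stage.

Now look again at O6-H4, N4-H4 and C7-C9: at 99% of the stretch of the path in which the bonds change the electronic energy at B3LYP-D3(BJ)/def2-SVP in the gas phase is 21.2 kcal/mol above the minimum at the reactant end of the path, with O6-H4 at 1.01 Å (bond order 0.68), N4-H4 at 1.60 Å (0.18), C7-C9 at 2.79 Å (0.04). The point at 99% of that stretch is not the path's end: its energy stands 11.5 kcal/mol above the minimum at the product end of the path. The calculation gives a reaction energy in electronic energy between the minima at the two ends of the path at B3LYP-D3(BJ)/def2-SVP in the gas phase that comes to 9.7 kcal/mol.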